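How close can someone come to this transition state from the structures alone?

Start with what the forecaster had in front of it: the two structures, the bonds that change, the level and the medium. It had no number from the calculation. As drawn, from left to right, this step is a [2+2] cycloaddition of two ketenes to a 4-alkylidene beta-lactone (the diketene type). Partner A is `[CH2:2]=[C:9]=O`, which bears C2 and C9, and partner B is `[O:8]=[C:1]=CC(F)(F)F`, which bears C1 and O8. Two new bonds form, C2-C1 and C9-O8. C2-C9 drops to a single bond, and C1-O8 drops to a single bond as well. C9 keeps its carbonyl oxygen, and C1 ends up in a double bond to the carbon that bears the trifluoromethyl group. The drawn product holds a four-membered ring.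

From these structures the forecaster reasoned that C2 would attack C1. It reasoned that the trifluoromethyl group should make C1 the electrophilic centre. The forecaster expected O8 to swing toward C9 and close the ring. The forecaster expected C2-C1 to be driven by the polarization of both partners and to be the shorter of the two. It guessed a length for that bond. It thought C9-O8 would stay long because the carbonyl carbon of partner A should be less activated. It guessed a length for that bond too. The forecaster concluded that one bond fairly formed and the other still long would make the transition state central overall. The forecaster reasoned that the trifluoromethyl group should also lower the empty orbital of partner B. It guessed a barrier above the complex of the two partners.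

Now turn to the optimised structure. The saddle point has a single imaginary frequency of 400i cm-1. Along the forming carbon-carbon bond it shows a C2-C1 distance of 1.66 Å at the transition state, and next comes a C2-C1 distance of 1.51 Å at the product end of the path. The blind forecast of 1.95 Å for C2-C1 at the transition state is 0.29 Å longer than the calculated value.

The carbon-oxygen bond is the other question. Here the optimised structure holds a C9-O8 distance of 2.37 Å, with a C9-O8 distance of 1.40 Å at the product end of the path still to reach. The blind forecast of 2.40 Å for C9-O8 at the transition state is 0.03 Å longer than the calculated value and counts as a hit.

Energies can come in now, and energies are given in enthalpy at ωB97M-V/def2-TZVP//B3LYP-D3(BJ)/def2-SVP in the gas phase, unless something else is named, and a barrier is counted from the complex of the two partners. Reaching the saddle point asks each partner for a change of shape. The electronic distortion energy of partner A at B3LYP-D3(BJ)/def2-SVP in the gas phase, 11.5 kcal/mol, is smaller than that of partner B, 29.2 kcal/mol.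

The frontier orbitals are a separate matter. The gap from the HOMO of partner B to the LUMO of partner A at B3LYP-D3(BJ)/def2-SVP, 6.5 eV, is larger than the gap from the HOMO of partner A to the LUMO of partner B at B3LYP-D3(BJ)/def2-SVP, 4.7 eV. For the whole step the calculation finds a -21.2 kcal/mol reaction energy in enthalpy between the minima at the two ends of the path at ωB97M-V/def2-TZVP//B3LYP-D3(BJ)/def2-SVP in the gas phase.

Then comes the climb itself. The barrier in enthalpy above the complex of the two partners in the gas phase, always with the saddle point and the minima on both sides as optimised at B3LYP-D3(BJ)/def2-SVP, comes to 20.9 kcal/mol at B3LYP-D3(BJ)/def2-SVP, 21.4 kcal/mol at B3LYP/6-31G(d), 17.3 kcal/mol at PBE0-D3(BJ)/def2-TZVP, 21.4 kcal/mol at ωB97X-D/def2-TZVP and 20.4 kcal/mol at ωB97M-V/def2-TZVP. The blind forecast of 23.0 kcal/mol for the barrier in enthalpy above the complex of the two partners at ωB97M-V/def2-TZVP//B3LYP-D3(BJ)/def2-SVP in the gas phase lies 2.6 kcal/mol over the calculated value.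

One question remains, the look of the saddle point. For this part, bond orders are Wiberg bond orders in the IAO basis and charges are IAO charges, at B3LYP-D3(BJ)/def2-SVP. On charge, partner A has given up 0.52 e of charge at the transition state, and partner B has taken up 0.52 e of charge at the transition state.

The forming bonds are what settle the position. The saddle point has C2-C1 with a bond order of 0.71 at the transition state, and it has C9-O8 with a bond order of 0.14. Counted as progress, C2-C1 stands at 71% of its change in bond order, and C9-O8 stands at 15% of its change in bond order. The two forming bonds have made 43% of their change in bond order on average. The blind forecast that the transition state would be central holds: the saddle point is central.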